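Question: for the rearrangement `CC(C)[CH2:6][C:1]#[N:4]>>CC(C)[CH2:6][N+:4]#[C-:1]`, follow the two changing bonds along the path and say where the transition state lies and what the barrier is.

Start with what the drawn structures show. In the reactant `CC(C)[CH2:6][C:1]#[N:4]` the methylene carbon C6 carries two hydrogens and is bonded on one side to a carbon that bears two methyl groups, on the other side to C1. C1 is the carbon of the cyano group and is triply bonded to the terminal nitrogen N4, which has no other neighbour. In the product `[C-:1]#[N+:4][CH2:6]C(C)C` the same two-atom unit is attached the other way round. C6 is now bonded to N4, N4 carries a formal positive charge, and C1 is the terminal atom with a formal negative charge. The triple bond between C1 and N4 is drawn on both sides of the arrow. The branched alkyl part beyond C6 is drawn unchanged.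

Two bonds change. C6-C1 breaks. C6-N4 forms. C1 and N4 stay joined to each other throughout, so the three reacting atoms C6, C1 and N4 make up a three-membered ring at the transition state.

This leaves the following questions. Where along the path does the transition state lie? How long are the two changing bonds there, and what bond orders do they have? How high is the barrier? Do the bonds change in one stage or in several? Where do the atoms and the energy stand once the bond changes are over?

Two conventions come in before any number. On the bonds, by bond order is meant the Wiberg bond order in the IAO basis. On the energies, barriers are counted from the minimum at the reactant end of the path; unless something else is named they are given in electronic energy, in the gas phase, at B3LYP-D3(BJ)/def2-SVP.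

Now go along the path from the reactant end and look at the triangle of C6, C1 and N4 at the top of the profile. According to the calculation, the transition state lies at 44% of the stretch of the path in which the bonds change. Both distances from C6 are the thing to read at that place, where the calculation finds that 44% into the stretch of the path in which the bonds change, the electronic energy at B3LYP-D3(BJ)/def2-SVP in the gas phase stands at 63.6 kcal/mol above the minimum at the reactant end of the path; C6-N4 is 1.87 Å long (bond order 0.44), C6-C1 is 1.83 Å long (0.52). On the character of this saddle point, judged by how far the bond changes have come, the transition state is central.

The climb to it comes out in the calculation as a barrier of 63.6 kcal/mol in electronic energy above the minimum at the reactant end of the path at B3LYP-D3(BJ)/def2-SVP in the gas phase. On the same geometries the calculation gives a barrier of 58.6 kcal/mol in electronic energy above the minimum at the reactant end of the path at ωB97M-V/def2-TZVP//B3LYP-D3(BJ)/def2-SVP in the gas phase.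

How are the two bond changes spread over the path? The calculation finds that along the path the bonds change in one stage. For the new bond, C6-N4 reaches half of its change at 49% of the stretch of the path in which the bonds change. For the old bond, C6-C1 reaches half of its change at 42% of that stretch.

What remains is the product end of the stretch. There the attachment of C6 to the nitrogen and its separation from C1 are the things to look at, along with the energy that remains above the starting minimum. The calculation shows that 100% into the stretch of the path in which the bonds change, the electronic energy at B3LYP-D3(BJ)/def2-SVP in the gas phase stands at 37.2 kcal/mol above the minimum at the reactant end of the path; C6-N4 is 1.48 Å long (bond order 0.92), C6-C1 is 2.32 Å long (0.06).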